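`COC(=O)[C@@H:6]([CH3:8])[S@:5](C)=[O:3]`

H8-O3 forms in the reaction `COC(=O)[C@@H:6]([CH3:8])[S@:5](C)=[O:3]>>COC(=O)[CH:6]=[CH2:8].C[S:5][OH:3]`. H8-C8 breaks in the same step. C6-S5 breaks as well. The step drawn here, read from left to right, is a sulfoxide syn elimination.

The reactant is one molecule, a methyl ester in which C6 is the carbon attached to the carbonyl group. As drawn, C6 is a stereocentre that carries the ester group, one hydrogen, the methyl carbon C8 and the sulfur atom S5. S5 is a second stereocentre. It bears C6, a methyl group of its own and the oxygen O3, and O3 is drawn with a double bond to S5 and with no other neighbour, which makes the molecule a sulfoxide. C8 has three hydrogens, and the one that moves is H8; its only other neighbour is C6. The connection from O3 to H8 runs through S5, C6 and C8. H8 passes from carbon to oxygen, and S5 parts from C6. Loss of H8-C8 and C6-S5 leaves C6 and C8 each one bond short, and C8-C6 rises to a double bond, while S5-O3 drops to a single bond. The molecule divides into two fragments. One is methyl acrylate, `[CH2:8]=[CH:6]C(=O)OC`: C6 now bears the ester group, its hydrogen and the new double bond, and C8 is a methylene end. The other is methanesulfenic acid, `C[S:5][OH:3]`, in which O3 bears the former H8 and S5 keeps its methyl group. Neither stereocentre remains in the products as drawn. No bond within the ester group stands among those that change.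

Both barriers are electronic energies in the gas phase, counted from the reactant at its lowest located minimum, on geometries from B3LYP-D3(BJ)/def2-SVP. This step's barrier reads 30.5 kcal/mol at M06-2X/def2-TZVP and 32.5 kcal/mol at ωB97M-V/def2-TZVP, a move by +2.0 kcal/mol. Its class, 35 steps computed alike, has a median of +1.6 kcal/mol for that change, with eight of ten from +1.1 kcal/mol to +1.9 kcal/mol: this step lies over the upper end of that span. For a next step of this class computed alike: add the class's median to the barrier at M06-2X/def2-TZVP and allow for 0.5 kcal/mol: in eight of ten or more of these steps the sum lay that near the barrier at ωB97M-V/def2-TZVP. This step's own sum, 32.1 kcal/mol, misses its barrier at ωB97M-V/def2-TZVP by 0.4 kcal/mol: within the allowance; that allowance is the span's longer side: a step can lie beyond the nearer end of the span and within the allowance; with nothing added the two barriers lie 2.0 kcal/mol apart; this step is one of the 35 steps counted.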